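`C=C/[CH:4]=[N+:7](/C)[O-:3].C[C:2](C1CC1)=[S:9]`

Notes for later on this one. Two new bonds have to be made: C4-S9 and O3-C2. In the drawing C4-N7 drops to a single bond and S9-C2 drops to a single bond. The step as drawn is `C=C/[CH:4]=[N+:7](/C)[O-:3].C[C:2](C1CC1)=[S:9]>>C=C[C@H:4]1[N:7](C)[O:3][C@:2](C)(C2CC2)[S:9]1`. The step drawn here, read from left to right, is a 1,3-dipolar cycloaddition of a nitrone to a thiocarbonyl group.

Reading the left side: in `C=C/[CH:4]=[N+:7](/C)[O-:3]`, C4 bears a vinyl group and a hydrogen and is double bonded to N7. N7 carries a methyl group and a formal positive charge, and O3 is bonded to N7 and carries a formal negative charge. In `C[C:2](C1CC1)=[S:9]`, C2 bears a methyl group and a cyclopropyl group and is double bonded to S9. This partner has no formal charges. So S9 ends up bonded to C4, and O3 ends up bonded to C2.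

The right side, `C=C[C@@H:4]1[S:9][C@@:2](C)(C2CC2)[O:3][N:7]1C`, holds a five-membered ring of one nitrogen, one oxygen, one sulfur and two carbons. Going round it from C4: N7, O3, C2, S9, and back to C4. Neither N7 nor O3 has a formal charge there. The vinyl group stays on C4, the methyl and cyclopropyl groups stay on C2, and the methyl group stays on N7.

Still open from the structures alone: the place of the transition state, its height, and the state of the new bonds there. To keep the conventions straight: the level is B3LYP-D3(BJ)/def2-SVP in the gas phase, the energies are given in electronic energy and a barrier is counted from the complex of the two partners, unless something else is named. By bond order is meant the Wiberg bond order in the IAO basis, by charge the IAO charge.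

At the saddle point the reacting atoms form a ring of five atoms, and the shape is exo. Where does the transition state lie? The transition state lies at 61% of the stretch of the path in which the bonds change. The atoms to watch there are C4 and S9, then O3 and C2: at 61% of the stretch of the path in which the bonds change, the electronic energy at B3LYP-D3(BJ)/def2-SVP in the gas phase is 7.7 kcal/mol above the complex of the two partners, with C4-S9 at 2.51 Å (bond order 0.34), O3-C2 at 1.86 Å (0.50).

How high is the barrier? The calculation gives a barrier of 7.7 kcal/mol above the complex of the two partners, in electronic energy at B3LYP-D3(BJ)/def2-SVP in the gas phase. Right beside it stands a barrier of 8.1 kcal/mol above the complex of the two partners, in electronic energy at ωB97M-V/def2-TZVP//B3LYP-D3(BJ)/def2-SVP in the gas phase.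

How far have the forming bonds changed at the transition state? At the transition state the two forming bonds stand, on average, at 46% of their change in bond order; under 40% counts as early and over 60% as late, so it is central; the per cent of the stretch measures something else, the place on the way. The path has a single stage.

Now C4-S9 and O3-C2 once more: at 99% of the stretch of the path in which the bonds change, the electronic energy at B3LYP-D3(BJ)/def2-SVP in the gas phase is 4.3 kcal/mol below the complex of the two partners, with C4-S9 at 2.00 Å (bond order 0.82), O3-C2 at 1.48 Å (0.88). Across the whole path the calculation finds a -6.0 kcal/mol reaction energy between the minima at the two ends of the path, in electronic energy at B3LYP-D3(BJ)/def2-SVP in the gas phase.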